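In `COc1cccc(-c2cc[n:7]cc2)c1` the ring nitrogen N7 carries neither a hydrogen nor a substituent, and the two ring carbons next to it each bear only a hydrogen. The ring carbon opposite N7 holds a phenyl ring, which in turn has a methoxy group meta to the link between the two rings. The partner `[CH2:8]1[O:1][O:2]1` is a three-membered ring of C8, O1 and O2, with C8 a methylene carbon bonded to both oxygens and O1 bonded to O2. The step as drawn is `COc1cccc(-c2cc[n:7]cc2)c1.[CH2:8]1[O:1][O:2]1>>COc1cccc(-c2cc[n+:7]([O-:1])cc2)c1.[CH2:8]=[O:2]`. The step drawn here, read from left to right, is an oxidation of a pyridine at nitrogen to its N-oxide by a dioxirane.

Comparing the two sides, one bond forms and two break: N7-O1 forms, while O1-O2 and O1-C8 break. O1 thus leaves the three-membered ring and ends on N7, where the product shows a formal positive charge on nitrogen and a formal negative charge on oxygen. O2 stays on C8, and O2-C8 rises to a double bond, so formaldehyde leaves as the second product. How high is the barrier to this step, and how far does its value differ from level to level? What separates the two sides in energy?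

The saddle point and the minima on both sides were optimised at B3LYP-D3(BJ)/def2-SVP in the gas phase; each other level is a single point on those structures. Throughout, unless the sentence names something else, read every energy as electronic energy at B3LYP-D3(BJ)/def2-SVP in the gas phase and every barrier as measured from the separated molecules. The geometry's own level gives a barrier of 9.3 kcal/mol at B3LYP-D3(BJ)/def2-SVP in the gas phase, in electronic energy, above the separated molecules. Exchanging the basis set gives a barrier of 9.4 kcal/mol at B3LYP-D3(BJ)/6-31G(d)//B3LYP-D3(BJ)/def2-SVP in the gas phase, in electronic energy, above the separated molecules. Exchanging the functional gives a barrier of 13.1 kcal/mol at PBE0-D3(BJ)/def2-SVP//B3LYP-D3(BJ)/def2-SVP in the gas phase, in electronic energy, above the separated molecules.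

Now the two sides of the equation. The geometry's own level gives a reaction energy of -34.8 kcal/mol at B3LYP-D3(BJ)/def2-SVP in the gas phase, in electronic energy, between the separate, relaxed molecules of the two sides. The exchanged basis set gives a reaction energy of -30.4 kcal/mol at B3LYP-D3(BJ)/6-31G(d)//B3LYP-D3(BJ)/def2-SVP in the gas phase, in electronic energy, between the separate, relaxed molecules of the two sides. The exchanged functional gives a reaction energy of -33.4 kcal/mol at PBE0-D3(BJ)/def2-SVP//B3LYP-D3(BJ)/def2-SVP in the gas phase, in electronic energy, between the separate, relaxed molecules of the two sides.

There remains the size of each shift in the barrier. With B3LYP-D3(BJ)/def2-SVP as the reference, B3LYP-D3(BJ)/6-31G(d)//B3LYP-D3(BJ)/def2-SVP moves the barrier, counted from the separated molecules, by no more than 0.1 kcal/mol, in electronic energy in the gas phase: the two values count as about the same. For the exchanged functional, with B3LYP-D3(BJ)/def2-SVP as the reference, PBE0-D3(BJ)/def2-SVP//B3LYP-D3(BJ)/def2-SVP gives a barrier, counted from the separated molecules, that is 3.8 kcal/mol higher, in electronic energy in the gas phase.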